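`O=[C:2]=[CH:5]C(F)(F)F.CC(C)(C)OC[CH:4]=[O:7]>>CC(C)(C)OC[C@@H:4]1[C@H:5](C(F)(F)F)[C:2](=O)[O:7]1`

`O=[C:2]=[CH:5]C(F)(F)F.COC(=O)OC[CH:4]=[O:7]>>COC(=O)OC[C@@H:4]1[C@H:5](C(F)(F)F)[C:2](=O)[O:7]1`

The two reactions drawn here belong to one class: read from left to right, each is a [2+2] cycloaddition of a ketene with a carbonyl compound to a beta-lactone.

The ketene partner is the same in the tert-butoxy member and the methoxycarbonyloxy member. Its central carbon, C2, is double-bonded to the ketene oxygen on one side and to C5 on the other, and C5 carries one hydrogen and a trifluoromethyl group. The other partner in each case is an aldehyde, with C4 as the carbonyl carbon and O7 as the carbonyl oxygen. C4 carries one hydrogen and a methylene group.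

The bond changes are the same in both reactions. C5-C4 forms and C2-O7 forms. C5-C2 drops to a single bond, and C4-O7 drops to a single bond. The ketene oxygen stays on C2 as a carbonyl oxygen.

The one change is the group on the methylene carbon: a tert-butoxy group in the tert-butoxy member, which makes that aldehyde an ether, and a methoxycarbonyloxy group in the methoxycarbonyloxy member, which makes that aldehyde a carbonate. This group sits further off, with the methylene carbon between it and C4.

Each product holds a ring of four atoms: three carbons and one oxygen. In that ring, O7 links C2 and C4, and C5 links C2 and C4 on the other side. C5 bears the trifluoromethyl group, and C4 bears the methylene carbon with its changed group.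

A barrier means, for both members, the height above the separated molecules; one set of geometries, from the gas phase, serves both media; no lower barrier is named where the two lie within 1.0 kcal/mol; the barriers are told in electronic energy, all of them at B3LYP-D3(BJ)/def2-SVP.

The tert-butoxy member's barrier stands at 18.4 kcal/mol and the methoxycarbonyloxy member's at 20.2 kcal/mol in the gas phase: the tert-butoxy member has the lower one, by 1.8 kcal/mol.

For the tert-butoxy member the barrier in a conductor-like polarizable continuum model of acetonitrile is 19.4 kcal/mol, for the methoxycarbonyloxy member it is 22.2 kcal/mol: the two lie 2.8 kcal/mol apart, and the tert-butoxy member has the lower barrier.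

Going from the gas phase to the conductor-like model of acetonitrile, the barrier of the tert-butoxy member moves by +1.0 kcal/mol, that of the methoxycarbonyloxy member by +2.0 kcal/mol; with its sign, as the methoxycarbonyloxy member's barrier less the tert-butoxy member's, the gap reads +1.8 kcal/mol and then +2.8 kcal/mol: a move of 1.0 kcal/mol.

Among 455 counted pairs that 355 reactions of the class form, by size, the median move is 0.9 kcal/mol for a barrier and 0.7 kcal/mol for a gap, and eight gaps of ten move by 1.5 kcal/mol or less; the order that is called in the gas phase, in 332 pairs, stands in the conductor-like model of acetonitrile in 306, is turned round in 5 and is too close to call in 21; the count holds this pair too.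

Should a further pair of this class come up, the gap in the conductor-like model of acetonitrile is estimated as the gap in the gas phase, plus or minus 1.5 kcal/mol in eight cases of ten; a barrier by itself moves by 0.9 kcal/mol in the median, more than a gap (0.7 kcal/mol) but less than twice as far; how true the continuum model is lies outside these numbers.

The gap of this pair moves by 1.0 kcal/mol, which lies within the 1.5 kcal/mol of eight in ten; and the order stands: the lower barrier is the tert-butoxy member's in the gas phase and in the conductor-like model of acetonitrile.

How often such an estimate holds was counted on some computed cases of the class; for further cases it may hold less often.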